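`O=c1o[cH:5][c:8](C(F)(F)F)[cH:6][cH:2]1.CC(C)(C)[C:4]#[CH:7]>>CC(C)(C)[C:4]1=[CH:7][C@H:2]2C(=O)O[C@@H:5]1[C:8](C(F)(F)F)=[CH:6]2`

`O=c1o[cH:5][c:8](C(F)(F)F)[cH:6][cH:2]1.c1ccc([C:4]#[CH:7])nc1>>O=C1O[C@@H:5]2[C:8](C(F)(F)F)=[CH:6][C@H:2]1[CH:7]=[C:4]2c1ccccn1`

Read from left to right, both reactions drawn here are of one class: each is a Diels-Alder reaction of a 2-pyrone with an alkyne.

In both the tert-butyl member and the 2-pyridyl member the pyrone partner is the same: a six-membered ring of five carbon atoms and one oxygen atom, with a carbonyl carbon bonded to that ring oxygen. Going round from the ring oxygen, the next atoms are C5, C8, C6 and C2, and C2 is bonded to the carbonyl carbon. A trifluoromethyl group stands on C8. The other partner in each case is a terminal alkyne, whose C7 carries hydrogen and whose C4 carries the substituent. Two bonds form: C2-C7 joins the alkyne carbon bearing hydrogen to the ring carbon beside the carbonyl carbon, and C5-C4 joins the substituted alkyne carbon to the ring carbon beside the ring oxygen. No bond breaks as drawn. C6-C8 rises to a double bond, C2-C6 and C8-C5 each drop to a single bond, and C7-C4 goes from a triple to a double bond. The one group that is changed stands on C4, an atom that gains a bond: a tert-butyl group in the tert-butyl member, and in the 2-pyridyl member a pyridine ring attached through the carbon next to its nitrogen. Each product is a bridged bicyclic lactone with C2 and C5 as bridgeheads, linked by three two-atom bridges: C7-C4, C6-C8, and the carbonyl carbon with the ring oxygen.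

The numbers compared are electronic energies at B3LYP-D3(BJ)/def2-SVP; for either member a barrier is the height above the separated molecules; a gap is called only where it is larger than 1.0 kcal/mol; the geometries come from the gas phase for both media. In the gas phase one finds a barrier of 17.6 kcal/mol for the tert-butyl member and of 14.1 kcal/mol for the 2-pyridyl member, a gap of 3.5 kcal/mol with the 2-pyridyl member as the lower. In a conductor-like polarizable continuum model of acetonitrile, the tert-butyl member has a barrier of 18.7 kcal/mol and the 2-pyridyl member one of 16.8 kcal/mol; the 2-pyridyl member's is the lower by 1.9 kcal/mol. Between the gas phase and the conductor-like model of acetonitrile the two barriers move by +1.1 kcal/mol (the tert-butyl member) and +2.7 kcal/mol (the 2-pyridyl member); the 2-pyridyl member's barrier less the tert-butyl member's makes a gap of -3.5 kcal/mol before the change and of -1.9 kcal/mol after, a move of 1.6 kcal/mol. Taking the counted pairs of the class together, 533 pairs of 315 reactions, 1.2 kcal/mol is the median size of a barrier's move and 0.5 kcal/mol that of a gap's; eight of ten gaps move by 0.9 kcal/mol or less; of the 344 pairs whose gap is called in the gas phase, the order in the conductor-like model of acetonitrile is the same in 308, the reverse in none and too close to call in 36; this pair is among those counted. As for a further pair of this class, the gap in the gas phase stands for the gap in the conductor-like model of acetonitrile, give or take 0.9 kcal/mol in eight cases of ten; a single barrier is another matter: its median move, 1.2 kcal/mol, is at least twice the gap's, 0.5 kcal/mol; these numbers leave aside how near the continuum model comes to the truth. With 1.6 kcal/mol, the move of this pair's gap lies beyond the allowance of 0.9 kcal/mol; the 2-pyridyl member has the lower barrier in the gas phase and in the conductor-like model of acetonitrile alike: the order holds.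

How often such an estimate holds was counted on some computed cases of the class; for further cases it may hold less often.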